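Which bonds have to be made and broken between the named atoms of `CC(=O)N[CH:5]=[CH2:2].C[C:3](=[O:9])[O:1][OH:6]>>CC(=O)N[C@@H:5]1[CH2:2][O:6]1.C[C:3]([OH:9])=[O:1]`? The step drawn here, read from left to right, is an epoxidation of an alkene by a peracid (the Prilezhaev reaction).

Keep your eye on the labels and go through the list with me. Three bonds form: C2-O6, C5-O6 and H6-O9. Two bonds break: O6-H6 and O6-O1. Three further bonds change in the drawing: C2-C5 drops to a single bond, O1-C3 rises to a double bond, and C3-O9 drops to a single bond.

What do you start from? The alkene is `[CH2:2]=[CH:5]NC(C)=O`, and its double bond joins C5 to C2. What sits on these two carbons? C2 is a bare methylene end, with two hydrogens and no other group. C5 bears one hydrogen and a nitrogen. That nitrogen carries a hydrogen of its own and an acetyl group, so the carbonyl group stands one atom away from C5.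

And the oxidant? The peracid is `C[C:3](=[O:9])[O:1][OH:6]`, peracetic acid. C3 bears a methyl group, the carbonyl oxygen O9 and the oxygen O1. O1 is joined to O6, and O6 holds H6.

Where does each of these atoms go? O6 is the atom handed over. It gives up O1 and H6 and ends up bonded to both alkene carbons. H6 ends up on O9, which was the carbonyl oxygen of the peracid and is now a hydroxyl oxygen. O1 stays on C3 and becomes the new carbonyl oxygen. The two oxygens on C3 have thus traded roles.

What do you have at the end? One product is `CC(=O)N[C@@H:5]1[CH2:2][O:6]1`, which contains a three-membered ring of two carbons and one oxygen. Its ring atoms are C5, C2 and O6. The acetyl-bearing nitrogen still sits on C5, and C2 is still a methylene carbon, now a member of the ring. The other product is `C[C:3](=[O:1])[OH:9]`, acetic acid, with C3 still carrying its methyl group.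

Counted from the complex of the two partners, the energies are electronic, at B3LYP-D3(BJ)/def2-SVP in the gas phase; how far a bond has come is measured by the share made of its change in Wiberg bond order from end to end of the path. 21.1 kcal/mol is the barrier, -55.3 kcal/mol the reaction energy. The saddle point has C2-O6 at 1.96 Å (bond order 0.39), C5-O6 at 2.35 Å (bond order 0.15), H6-O9 at 1.65 Å (bond order 0.14), O6-H6 at 1.01 Å (bond order 0.72) and O6-O1 at 1.84 Å (bond order 0.51). At the saddle point the several forming and breaking bonds have come 25% of their way on the mean; its class, 120 steps computed alike, has a median of 28%, with eight of ten from 23% to 32%: this step lies inside that span. Cut in two at their median reaction energy, -52.6 kcal/mol, these steps part so: the more downhill half has its saddle points at a median of 27%, the other half at 29%: in this class the bonds have come less far at the saddle points of the more downhill steps; this step is of the more downhill half. Three classes, computed alike and ordered by their median reaction energies, each with that median and, behind it, the median of how far the bonds have come at its saddle points: this step's own class, 120 steps: -52.6 kcal/mol, 28%; 54 steps of the kind a ring closure of an alpha-diazoimine to a 1,2,3-triazole: -22.4 kcal/mol, 20%; 46 steps of the kind a 1,3-shift of a silyl group from nitrogen to oxygen: +9.2 kcal/mol, 51%. On a next step of this step's class allow for 5 points to either side of the class's median: eight of ten or more of its steps lie within that; less far the more downhill that next step is.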